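The forecaster's first thought on seeing `N#[C:9][NH:2][CH:1]=[O:8]` next to `[H]/[N:2]=[CH:1]/[O:8][C:9]#N` was that the cyano group would have to hop from one side of the amide unit to the other. What the drawings say is plain enough. In the reactant the cyano carbon C9 hangs on the nitrogen N2, and C1 carries a double bond to O8. In the product C9 hangs on O8. Between the two pictures C9-O8 forms and N2-C9 breaks, while N2-C1 rises to a double bond and C1-O8 drops to a single bond. The four reacting atoms N2, C1, O8 and C9 make up a ring of four atoms at the transition state.

On the barrier, the forecaster reasoned that a cyano group should shift more willingly than an alkyl group would. It reasoned that the linear carbon could engage both N2 and O8 at once through its in-plane orbitals. Against that, the forecaster thought the small ring would distort the angle at C9 badly, and that the delocalisation of the amide would have to be given up before that of the product could set in. The barrier was therefore expected to lie above those of rotations or tautomerisations and below the cost of a plain homolysis.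

On the energy balance, the forecaster argued that the reactant should be the better-off side, because it would keep the strong carbonyl group and the delocalised lone pair on nitrogen. The product was expected to trade these for a weaker double bond to nitrogen and for an oxygen that should donate poorly. From an uphill step the forecaster inferred that the transition state would be late. Both C9-O8 and N2-C9 were expected at bridging distances, and the forming bond was guessed to be slightly the longer of the two.

Bond orders (Wiberg, IAO basis) and IAO charges are ours, at B3LYP-D3(BJ)/def2-SVP on the geometries of the RGD1 data set. The saddle point and the energies are that set's own: electronic energies at B3LYP-D3/TZVP in the gas phase, each side as the set optimised it. The set assigned the saddle point to this reaction with a trained classifier, and it reports no path followed from it at a DFT level.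

The geometry of the four-membered ring comes before the energies. At the new contact to oxygen the optimised saddle point has C9-O8 measuring 1.56 Å at the transition state. The forecast of 1.90 Å for C9-O8 came out 0.34 Å too long. On the nitrogen side of the cyano carbon the same structure shows N2-C9 measuring 1.70 Å. For this bond, the forecast of 1.85 Å for N2-C9 came out 0.15 Å too long, which counts as a hit. The guess that the forming bond would be slightly the longer of the two does not hold: C9-O8 is the shorter.

The bond orders describe the same picture in another currency. The calculation finds C9-O8 with a bond order of 0.69 and N2-C9 with a bond order of 0.59. The backbone of the amide unit shows N2-C1 with a bond order of 1.61 and C1-O8 with a bond order of 1.26. Expressed as shares, C9-O8 stands at 63% of its change in bond order, and N2-C9 stands at 49% of its change in bond order. Over both, the two forming and breaking bonds have made 56% of their change in bond order on average. As to where the saddle point sits between the two sides: the blind forecast that the transition state would be late does not hold: the transition state is central.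

Now the energies. Comparing product with reactant, the data set has a reaction energy of 25.1 kcal/mol. The way back has a 36.9 kcal/mol reverse barrier above the product. In the forward direction the computed result is a barrier above the reactant that comes to 62.0 kcal/mol. The blind forecast of 42.0 kcal/mol for the barrier came out 20.0 kcal/mol too low.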